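Which groups sit on the reacting atoms? The step is drawn as `COc1ccc([C:9]2=[CH:3][C@H:2]3O[C@@H:7]2[CH:1]=[CH:6]3)cc1>>COc1ccc([C:9]#[CH:3])cc1.o1[cH:2][cH:6][cH:1][cH:7]1`. In the reactant, C9 bears the sole substituent of the bicycle, a para-methoxyphenyl group, and is double-bonded to C3, which bears a hydrogen. C2 and C7 are the two bridgehead carbons: each bears a hydrogen and the bridging oxygen. C1 and C6 make up the second double bond of the bicycle, each with a hydrogen. Apart from the aryl group, the bridging oxygen and these hydrogens, nothing sits on the six reacting carbons. The methoxy group stands on the benzene ring opposite the point of attachment to C9.

As drawn, from left to right, this step is a retro-Diels-Alder loss of an alkyne from a 7-oxanorbornadiene to a furan.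

How are these atoms linked in the reactant? C2, C3, C9, C7, C1 and C6 form a six-membered carbon ring, and the oxygen links C2 to C7 across it. C2 and C7 are the two stereocentres of the reactant.

Which bonds break? Two do: C2-C3 and C7-C9. No bond forms between atoms that were apart in the reactant. The two breaking bonds differ as drawn. C7-C9 has the aryl-bearing carbon at one end, while C2-C3 has the hydrogen-bearing C3 at the corresponding end. Both have a bridgehead carbon at the other end.

What becomes of the two carbons that are cut loose? C9 and C3 stay bonded to each other, and C9-C3 rises to a triple bond. They leave with the aryl group and the hydrogen as the alkyne `C#Cc1ccc(OC)cc1`.

What becomes of the rest? The bridging oxygen keeps both of its bonds, to C2 and to C7, and the remaining four carbons stay in one chain from C2 through C6 and C1 to C7. With the double bonds of the product written out, C2-C6 rises to a double bond, C1-C7 rises to a double bond, and C6-C1 drops to a single bond. This gives the furan `c1ccoc1`, a five-membered ring of four carbons and one oxygen, with no stereocentre left.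

Energies are electronic, at B3LYP-D3(BJ)/def2-SVP in the gas phase, counted from the minimum at the reactant end of the path; how far a bond has come means the share made of its change in Wiberg bond order between the path's two ends. 35.8 kcal/mol up to the saddle point, +5.3 kcal/mol from end to end of the path. The saddle point in numbers: C2-C3 2.04 Å (bond order 0.45) and C7-C9 2.27 Å (bond order 0.33). At the saddle point the two breaking bonds have come 59% of their way on the mean; its class, 90 steps computed alike, has a median of 60%, with eight of ten from 59% to 62%: this step lies at the lower edge of that span. These steps split at their median reaction energy, +11.2 kcal/mol: the less uphill half has its saddle points at a median of 60%, the other half at 61%: in this class the two halves do not part clearly; this step is of the less uphill half. Three classes, computed alike and ordered by their median reaction energies, each with that median and, behind it, the median of how far the bonds have come at its saddle points: 67 steps of the kind an allylboration of an aldehyde: -36.4 kcal/mol, 38%; 43 steps of the kind a 4 pi electrocyclic ring closure of a pentadienyl cation: -19.5 kcal/mol, 29%; this step's own class, 90 steps: +11.2 kcal/mol, 60%.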